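`COC(OC)[N+:9]([B-:5](F)(F)[CH2:8][CH:2]=[CH2:3])=[CH2:7]`

The bonds to make and break are C3-C7 and C8-B5, in that order, in `COC(OC)[N+:9]([B-:5](F)(F)[CH2:8][CH:2]=[CH2:3])=[CH2:7]>>COC(OC)[N:9]([B:5](F)F)[CH2:7][CH2:3][CH:2]=[CH2:8]`. As drawn, from left to right, this step is a transfer of the allyl group from boron to the imine carbon within the adduct of an allylborane with an imine, over a ring of six, giving an aminoborane. In the reactant, B5 carries two fluorines, the allyl carbon C8 and N9, and has a formal negative charge. N9 has the formal positive charge: it is double-bonded to the methylene carbon C7 and also carries a carbon with two methoxy groups and one hydrogen. The allyl chain runs from the methylene carbon C8 to the methine carbon C2, then to C3, a methylene end joined to C2 by the double bond. C3-C7 forms between the methylene carbons C3 and C7. C8-B5 breaks, and B5 ends with three neighbours and no formal charge. N9-C7 drops to a single bond, and N9 has no formal charge in the product. Within the allyl chain, C3-C2 drops to a single bond and C2-C8 rises to a double bond. The product has a chain of four carbons on N9, running C7, C3, C2, C8, with C8 as its methylene end. Each barrier stands above the reactant at its lowest located minimum; the level is B3LYP-D3(BJ)/def2-SVP throughout, and the kind of energy is electronic; no structure was relaxed in a solvent model: each such model acts on the gas-phase geometries as they are. For this step a barrier of 2.4 kcal/mol in the gas phase stands beside one of 2.9 kcal/mol in a conductor-like polarizable continuum model of acetonitrile; the shift with the change of medium is +0.5 kcal/mol. Looking at all 192 counted steps of this class, the same change of medium shifts the barrier by +2.0 kcal/mol in the median, and by +1.1 kcal/mol to +3.1 kcal/mol in eight of ten; this step belongs to those counted and lies below that span. If a further step of this class is in question, its barrier in the gas phase plus 2.0 kcal/mol stands for the one in the conductor-like model of acetonitrile, the margin being 1.1 kcal/mol, the span's greatest distance from the median; that margin is on the change of medium alone; the margin of this class is larger than half of its median shift (1.1 kcal/mol against 2.0 kcal/mol): in eight of ten counted steps the barrier shifts the same way, by +1.1 kcal/mol at one end and +3.1 kcal/mol at the other, so the class gives the direction and not the size. Carried out on this step, the rule gives 2.4 kcal/mol plus 2.0 kcal/mol, that is 4.4 kcal/mol, while the conductor-like model of acetonitrile gives 2.9 kcal/mol, a distance of 1.5 kcal/mol, outside the margin; without the 2.0 kcal/mol of the rule the gap is 0.5 kcal/mol, the smaller of the two: here the 2.0 kcal/mol takes the estimate further off.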